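In `CC(C)[C:1]#[N+:3][O-:4]` the carbon C1 carries an isopropyl group and is drawn with a triple bond to N3, which bears a formal positive charge; the neighbouring O4 bears the negative one. In `C[C:8](Cl)=[CH2:5]` the carbon C8 carries a methyl group and a chlorine atom, while C5 is an unsubstituted methylene end. The product `CC(C)[C:1]1=[N:3][O:4][C@:8](C)(Cl)[CH2:5]1` is a five-membered ring as drawn. Reading from one side to the other, C1-C5 forms and O4-C8 forms, so that the oxygen ends up on the carbon that holds both chlorine and methyl. C1-N3 drops to a double bond and C5-C8 drops to a single bond. At the saddle point the reacting atoms form a ring of five atoms. The saddle point and the minima on both sides were optimised at B3LYP-D3(BJ)/def2-SVP, and every other level named below is a single point on those geometries. How high is the barrier at the level of the geometries, and what does each other level make of it? As a convention, energies are given in electronic energy at B3LYP-D3(BJ)/def2-SVP in the gas phase, unless something else is named, and a barrier is counted from the separated molecules. For the approach of the two molecules the calculation finds a 9.8 kcal/mol barrier in electronic energy above the separated molecules at B3LYP-D3(BJ)/def2-SVP in the gas phase. The ring closure comes with a reaction energy in electronic energy between the separate, relaxed molecules of the two sides at B3LYP-D3(BJ)/def2-SVP in the gas phase that comes to -47.0 kcal/mol. The levels that share the name of the first functional come next. One of them yields a 15.5 kcal/mol barrier in electronic energy above the separated molecules at B3LYP/6-31G(d)//B3LYP-D3(BJ)/def2-SVP in the gas phase; set against B3LYP-D3(BJ)/def2-SVP, B3LYP/6-31G(d)//B3LYP-D3(BJ)/def2-SVP raises the barrier, counted from the separated molecules, by 5.7 kcal/mol, both in electronic energy in the gas phase. The companion level gives an 8.7 kcal/mol barrier in electronic energy above the separated molecules at B3LYP-D3(BJ)/6-31G(d)//B3LYP-D3(BJ)/def2-SVP in the gas phase, and set against B3LYP-D3(BJ)/def2-SVP, B3LYP-D3(BJ)/6-31G(d)//B3LYP-D3(BJ)/def2-SVP lowers the barrier, counted from the separated molecules, by 1.1 kcal/mol, both in electronic energy in the gas phase. What do the two remaining levels return for the same saddle point? With the split-valence basis set the result is a 10.1 kcal/mol barrier in electronic energy above the separated molecules at PBE0-D3(BJ)/def2-SVP//B3LYP-D3(BJ)/def2-SVP in the gas phase; set against B3LYP-D3(BJ)/def2-SVP, PBE0-D3(BJ)/def2-SVP//B3LYP-D3(BJ)/def2-SVP moves the barrier, counted from the separated molecules, by 0.3 kcal/mol, which counts as about the same, both in electronic energy in the gas phase. With the triple-zeta basis set the single points give a 12.4 kcal/mol barrier in electronic energy above the separated molecules at PBE0-D3(BJ)/def2-TZVP//B3LYP-D3(BJ)/def2-SVP in the gas phase, and set against B3LYP-D3(BJ)/def2-SVP, PBE0-D3(BJ)/def2-TZVP//B3LYP-D3(BJ)/def2-SVP raises the barrier, counted from the separated molecules, by 2.6 kcal/mol, both in electronic energy in the gas phase.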